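What has to be known about this step, and what can be read from the drawing alone? The drawing is `C[C:4]1=[CH:3][C:7](C)(C)[S:8][CH:6]=[CH:1]1>>C/[C:4]([CH:3]=[C:7](C)C)=[CH:1]/[CH:6]=[S:8]`. On the left stands a ring of six atoms. C7 is the saturated ring carbon: it carries two methyl groups and is bonded to S8 and C3. Next to C3 stands C4, which carries one methyl group. C3, C1 and C6 each carry one hydrogen, and S8 is bonded to C7 and C6.

As drawn, from left to right, this step is a six-electron ring opening of a 2H-thiopyran, in which the bond from sulfur to the saturated ring carbon breaks, to an open-chain thiocarbonyl compound with a cis middle double bond.

Each change can be checked against the two sides. S8-C7 breaks. S8-C6 rises to a double bond, C7-C3 rises to a double bond, C4-C1 rises to a double bond, C3-C4 drops to a single bond and C1-C6 drops to a single bond.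

A drawing carries no energy, however. How high is the saddle point between these two structures, and what does that number owe to the level? The saddle point and the minima on both sides were optimised at B3LYP-D3(BJ)/def2-SVP, and every other level here is a single point on those geometries. Energies are given in electronic energy at B3LYP-D3(BJ)/def2-SVP in the gas phase, unless something else is named, and a barrier is counted from the reactant at its lowest located minimum. The optimised saddle point stands at a barrier of 22.6 kcal/mol in electronic energy above the reactant at its lowest located minimum at B3LYP-D3(BJ)/def2-SVP in the gas phase.

What do the single points say about that same saddle point? The level with the B3LYP name and another basis set assigns it a barrier of 21.6 kcal/mol in electronic energy above the reactant at its lowest located minimum at B3LYP/6-31G(d)//B3LYP-D3(BJ)/def2-SVP in the gas phase. Another functional on the def2-SVP basis set assigns it a barrier of 26.5 kcal/mol in electronic energy above the reactant at its lowest located minimum at PBE0-D3(BJ)/def2-SVP//B3LYP-D3(BJ)/def2-SVP in the gas phase. A level with another functional and another basis set assigns it a barrier of 30.6 kcal/mol in electronic energy above the reactant at its lowest located minimum at ωB97M-V/def2-TZVP//B3LYP-D3(BJ)/def2-SVP in the gas phase.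

The same question applies to the two ends of the step. What separates the ring from the open chain? The level of the geometry gives a 13.4 kcal/mol reaction energy in electronic energy between the separate, relaxed molecules of the two sides at B3LYP-D3(BJ)/def2-SVP in the gas phase. The single points, in the same sequence, give an 8.3 kcal/mol reaction energy in electronic energy between the separate, relaxed molecules of the two sides at B3LYP/6-31G(d)//B3LYP-D3(BJ)/def2-SVP in the gas phase, then an 18.0 kcal/mol reaction energy in electronic energy between the separate, relaxed molecules of the two sides at PBE0-D3(BJ)/def2-SVP//B3LYP-D3(BJ)/def2-SVP in the gas phase. The series closes with a 17.6 kcal/mol reaction energy in electronic energy between the separate, relaxed molecules of the two sides at ωB97M-V/def2-TZVP//B3LYP-D3(BJ)/def2-SVP in the gas phase.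

How far, then, does each single point stand from the level of the geometry on the barrier? Take the levels in the same sequence. In electronic energy in the gas phase, the change from B3LYP-D3(BJ)/def2-SVP to B3LYP/6-31G(d)//B3LYP-D3(BJ)/def2-SVP moves the barrier, counted from the reactant at its lowest located minimum, by 1.0 kcal/mol, which counts as about the same. Next, in electronic energy in the gas phase, the change from B3LYP-D3(BJ)/def2-SVP to PBE0-D3(BJ)/def2-SVP//B3LYP-D3(BJ)/def2-SVP raises the barrier, counted from the reactant at its lowest located minimum, by 3.9 kcal/mol. Finally, in electronic energy in the gas phase, the change from B3LYP-D3(BJ)/def2-SVP to ωB97M-V/def2-TZVP//B3LYP-D3(BJ)/def2-SVP raises the barrier, counted from the reactant at its lowest located minimum, by 8.0 kcal/mol.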